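`C=[CH:6][C:1](=O)/[C:7](O)=[C:2](\N)O`

Question: for the shift of the vinyl carbon C6 from C1 to C2 in `C=[CH:6][C:1](=O)/[C:7](O)=[C:2](\N)O`, how high is the barrier at each of the levels applied to it?

Answer: at the saddle point the reacting atoms C6, C1, C7 and C2 form a ring of four atoms. The labelled reaction is `C=[CH:6][C:1](=O)/[C:7](O)=[C:2](\N)O>>C=[CH:6][C:2](N)(O)[C:7](O)=[C:1]=O`. In the reactant `C=[CH:6][C:1](=O)/[C:7](O)=[C:2](\N)O` the vinyl carbon C6 is bonded to the carbonyl carbon C1. C1 is bonded to C7, which bears a hydroxyl group. C7 is joined by a double bond to C2, which bears an amino group and a hydroxyl group. In the product `C=[CH:6][C:2](N)(O)[C:7](O)=[C:1]=O` the vinyl group stands on C2. So C2-C6 forms and C1-C6 breaks. C7-C2 drops to a single bond, and C7-C1 rises to a double bond, which leaves C1 doubly bonded to both C7 and its oxygen. C2 ends with four single bonds.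

The saddle point and the minima on both sides of it were optimised at B3LYP-D3(BJ)/def2-SVP in the gas phase; each other level is a single point on these structures. Three questions are open. How high is the barrier at each level? What is the reaction energy at each? What does the dispersion term do to the barrier, and what does the change of level do?

As to the convention, barriers are counted from the minimum at the reactant end of the path; unless something else is named they are given in electronic energy, in the gas phase, at B3LYP-D3(BJ)/def2-SVP. For the climb to the four-membered saddle point, the barrier in electronic energy above the minimum at the reactant end of the path in the gas phase, always with the saddle point and the minima on both sides as optimised at B3LYP-D3(BJ)/def2-SVP, comes to 62.0 kcal/mol at B3LYP-D3(BJ)/def2-SVP, 61.8 kcal/mol at B3LYP/def2-SVP and 65.3 kcal/mol at M06-2X/def2-TZVP.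

Now the reaction energies. At the geometry's own level the calculation finds a reaction energy of 17.1 kcal/mol in electronic energy between the minima at the two ends of the path at B3LYP-D3(BJ)/def2-SVP in the gas phase. With the dispersion term left out there is a reaction energy of 17.1 kcal/mol in electronic energy between the minima at the two ends of the path at B3LYP/def2-SVP//B3LYP-D3(BJ)/def2-SVP in the gas phase. The third level yields a reaction energy of 14.6 kcal/mol in electronic energy between the minima at the two ends of the path at M06-2X/def2-TZVP//B3LYP-D3(BJ)/def2-SVP in the gas phase.

Now the shifts of the barrier, in the same order of levels. As for the dispersion term, at B3LYP-D3(BJ)/def2-SVP, in electronic energy, the D3(BJ) dispersion term moves the barrier, counted from the minimum at the reactant end of the path, by 0.2 kcal/mol, which counts as about the same. As for the third level, in electronic energy in the gas phase, the change from B3LYP-D3(BJ)/def2-SVP to M06-2X/def2-TZVP//B3LYP-D3(BJ)/def2-SVP raises the barrier, counted from the minimum at the reactant end of the path, by 3.3 kcal/mol.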